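The forecaster could see the drawing of the reaction and the bonds that change, and it could see no number from any calculation. The drawing is this: `CC/[N:8]=[N+:5](\C)[N-:9]C(C)=O.C[CH:1]=[CH2:4]>>CC[N:8]1[N:5](C)[N:9](C(C)=O)[C@@H:1](C)[CH2:4]1`.

As drawn, from left to right, this step is a 1,3-dipolar cycloaddition of an azimine to an alkene.

Partner A is `CC/[N:8]=[N+:5](\C)[N-:9]C(C)=O`, which bears N5, N8 and N9, and partner B is `[CH2:4]=[CH:1]C`, which bears C1 and C4. Read partner A from one end to the other. N8 carries the ethyl group and is double-bonded to N5. N5 carries a methyl group and the formal plus charge. N9 carries the formal minus charge and the acetyl group. In partner B, C1 carries the methyl group and C4 is the bare methylene end. Two bonds form, N8-C4 and N9-C1. N8-N5 drops to a single bond, and so does C4-C1. The product is drawn with a five-membered ring.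

With only that in hand, the forecaster looked at the two ends of partner A. The forecaster reasoned that the acetyl group would pull electron density away from N9 and that this end should be the weaker nucleophile. It also thought that the methyl group on C1 would make that carbon harder to reach. The forecaster assumed that N8 would be the richer and freer end of partner A and that it would bond readily to C4. The forecaster expected N8-C4 to be the shorter of the two bonds at the transition state and N9-C1 to be clearly longer. For the height of the climb, the forecaster reasoned that partner A should be reactive and that the ring closure should be favourable. It thought that partner B would offer no strong electronic bias. It inferred a figure for the barrier from these points, counted from the complex of the two partners. The forecaster judged that the forming bonds would still be long at the saddle point and that partner B would be only partly pyramidalized. It concluded that the transition state should be central.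

Now the calculation. There, the path runs in one stage, and the saddle point carries a single imaginary frequency of 361i cm-1. Take the ethyl-bearing end of partner A: the optimised structure has an N8-C4 distance of 2.09 Å at the transition state. The forecast of 2.15 Å for N8-C4 is 0.06 Å longer than the calculated value and counts as a hit. At the acetyl-bearing end, the same structure has an N9-C1 distance of 2.13 Å. The forecast of 2.40 Å for N9-C1 is 0.27 Å longer than the calculated value. For scale, the finished ring has an N8-C4 distance of 1.45 Å at the product end of the path and an N9-C1 distance of 1.48 Å.

Distances are one measure, and electrons give another. By bond order is meant the Wiberg bond order in the IAO basis, by charge the IAO charge, at B3LYP-D3(BJ)/def2-SVP. The saddle point shows a bond order of 0.43 for N8-C4 at the transition state and a bond order of 0.35 for N9-C1. Beside these it has a bond order of 1.33 for N8-N5 and a bond order of 1.46 for C4-C1. N8-C4 stands at 42% of its change in bond order, and N9-C1 stands at 37% of its change in bond order. On average the two forming bonds stand at 40% of their change in bond order. The two new bonds also come with a synchronicity of 0.93 at the transition state. As to the place of the saddle point on the path, the blind forecast that the transition state would be central does not hold: the saddle point is early.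

Which way does charge move between the partners? Partner B has given up 0.06 e of charge at the transition state, and partner A has taken up 0.06 e of charge at the transition state. The orbitals of the two molecules can be set beside that. Partner A has the HOMO of partner A at -6.4 eV at B3LYP-D3(BJ)/def2-SVP and the LUMO of partner A at -2.1 eV at B3LYP-D3(BJ)/def2-SVP. Partner B has the HOMO of partner B at -7.0 eV at B3LYP-D3(BJ)/def2-SVP and the LUMO of partner B at 0.4 eV at B3LYP-D3(BJ)/def2-SVP. The gap from the HOMO of partner B to the LUMO of partner A at B3LYP-D3(BJ)/def2-SVP, 5.0 eV, is smaller than the gap from the HOMO of partner A to the LUMO of partner B at B3LYP-D3(BJ)/def2-SVP, 6.8 eV.

That leaves the energy, the figure a chemist planning this step would ask for. Unless something else is named, an energy here is an electronic energy at PBE0-D3(BJ)/def2-TZVP on geometries from B3LYP-D3(BJ)/def2-SVP in the gas phase, and a barrier is counted from the complex of the two partners. This step's numbers are for its endo transition state. The step as a whole has a reaction energy in electronic energy between the minima at the two ends of the path at PBE0-D3(BJ)/def2-TZVP//B3LYP-D3(BJ)/def2-SVP in the gas phase that comes to -33.3 kcal/mol. What does it cost to bring each molecule into its shape at the saddle point? The electronic distortion energy of partner A at B3LYP-D3(BJ)/def2-SVP in the gas phase, 9.7 kcal/mol, and that of partner B, 10.2 kcal/mol, are about the same. Once in that shape, the pair has an electronic interaction energy of -12.2 kcal/mol between the two distorted partners at the transition state at B3LYP-D3(BJ)/def2-SVP in the gas phase. Counted from the separated molecules, the calculation has a barrier of 7.6 kcal/mol in electronic energy above the separated molecules at B3LYP-D3(BJ)/def2-SVP in the gas phase. The step itself faces a barrier of 16.5 kcal/mol in electronic energy above the complex of the two partners at PBE0-D3(BJ)/def2-TZVP//B3LYP-D3(BJ)/def2-SVP in the gas phase. The blind forecast of 15.0 kcal/mol for the barrier in electronic energy above the complex of the two partners at PBE0-D3(BJ)/def2-TZVP//B3LYP-D3(BJ)/def2-SVP in the gas phase lies 1.5 kcal/mol under the calculated value and counts as a hit.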